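`[H]/N=C(/C)[NH:8][CH:10]=O.C[C:3]#[CH:14]>>[H]/N=C(/C)[NH:8]/[CH:14]=[C:3](/C)[CH:10]=O` is the first reaction, and `[H]/[N:9]=[C:6](N)/[C:7](C)=[CH:4]\C.C[CH3:5]>>C[CH:4]([C:7](C)=[C:6](N)[NH2:9])[CH2:5]C` is the second reaction. Each drawing carries numbers on the atoms that take part, and these named atoms are all that the account below needs. Every molecule in both drawings is an open chain, with no ring in it, and every molecule is neutral.

The first reaction has two partners. One partner, `[H]/N=C(/C)[NH:8][CH:10]=O`, is an amidine with a formyl group on it. Its central carbon carries a methyl group, a doubly bonded nitrogen with one hydrogen, and the singly bonded nitrogen N8. N8 holds a hydrogen of its own and the formyl group, and C10 is the carbon of that formyl group, with one hydrogen and a double bond to oxygen. The other partner, `[CH:14]#[C:3]C`, is propyne. C14 is its terminal carbon, with one hydrogen, C3 is the inner carbon, with a methyl group, and C3-C14 is the triple bond between them.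

Two bonds form and one breaks. C3-C10 forms, N8-C14 forms, and N8-C10 breaks. C3-C14 drops to a double bond in the same step. Read along the atoms, the alkyne has entered between N8 and C10: the formyl group has left N8 and stands on C3, and N8 now holds C14. At the transition state the reacting atoms form a ring of four atoms, N8, C10, C3 and C14.

The product, `[H]/N=C(/C)[NH:8]/[CH:14]=[C:3](/C)[CH:10]=O`, is one molecule. Where the alkyne was, there is an alkene: C14 holds N8 and one hydrogen, and C3 holds a methyl group and the formyl group. The doubly bonded nitrogen and the methyl group on the central carbon of the amidine are untouched, and the carbon-oxygen double bond of the formyl group is there on both sides of the drawing. Every hydrogen in the drawing stays on the atom that held it at the start.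

The level is ωB97M-V/def2-TZVP on geometries from B3LYP-D3(BJ)/def2-SVP in the gas phase throughout; each barrier is counted from the separated molecules. Temperature 298.15 K; zero-point and thermal terms from a frequency calculation at B3LYP-D3(BJ)/def2-SVP. The first reaction's barrier in kcal/mol: electronic energy 56.2; with zero-point energy 56.5; enthalpy 55.9; free energy (harmonic, 1 atm) 67.4; free energy (low modes after Grimme, 1 M) 66.1.

The second reaction also has two partners. One partner, `[H]/[N:9]=[C:6](N)/[C:7](C)=[CH:4]\C`, is again an amidine, here with an amino group on its central carbon C6. C6 is doubly bonded to N9, which holds one hydrogen, and singly bonded to C7. C7 carries a methyl group and a double bond to C4, and C4 carries one hydrogen and a methyl group. Read from N9 to C4, the four atoms N9, C6, C7 and C4 make a chain of two double bonds with a single bond between them. The other partner, `C[CH3:5]`, is ethane, two methyl groups joined to each other, with no multiple bond anywhere. C5 is one of its carbons and H5 is one of the hydrogens on C5.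

Two bonds form and one breaks here too. C4-C5 forms, N9-H5 forms, and C5-H5 breaks. Along the chain the double bonds shift: C6-N9 drops to a single bond, C6-C7 rises to a double bond, and C4-C7 drops to a single bond. Ethane comes apart at one bond to hydrogen, its carbon going to C4 at one end of the chain and its hydrogen going to N9 at the other. At the transition state the reacting atoms form a ring of six atoms, C4, C5, H5, N9, C6 and C7.

The product, `C[CH2:5][CH:4](C)[C:7](C)=[C:6](N)[NH2:9]`, is again one molecule. C4 now carries a hydrogen, a methyl group, C7 and an ethyl group attached through C5. C6 holds two amino groups, and N9 is one of them, with two hydrogens. The carbon-carbon double bond of the product lies between C6 and C7, one place along the chain from where it stood at the start.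

The second reaction's barrier in kcal/mol: electronic energy 54.8; with zero-point energy 52.9; enthalpy 52.3; free energy (harmonic, 1 atm) 63.7; free energy (low modes after Grimme, 1 M) 62.0.

Both drawings put two molecules on the left and one on the right. At 298.15 K a move of the standard state from 1 atm to 1 M takes 1.9 kcal/mol (RT ln 24.46) off both free-energy barriers: two molecules become one saddle point in each reaction. What is left of the last step once the standard state is set aside, about +0.5 in the first reaction and about +0.2 kcal/mol in the second, is the low modes' treatment after Grimme.

The two drawings share a count of two bonds that form and one that breaks. The bond that breaks in the first reaction joins carbon to nitrogen. The bond that breaks in the second reaction joins carbon to hydrogen. Propyne brings a triple bond into the changes, and ethane brings a single bond to hydrogen. An amidine stands in both drawings. Its carbon-nitrogen double bond stays in place through the first reaction. In the second reaction the same kind of bond is C6-N9, at one end of the shifting chain. The ring of reacting atoms counts four in the first reaction and six in the second.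

Side by side, one or more of the bonds that form or break in the second reaction end at a hydrogen atom, in the first reaction none does; both start from two molecules and end as one; the two are paired because their electronic barriers lie within 5.0 kcal/mol, their heavy atoms within three, they share no molecule and are not of one class. The first reaction's barrier is the higher in both: by 1.4 kcal/mol in electronic energy and by 4.1 kcal/mol in free energy (low modes after Grimme, 1 M), a gap wider by 2.7 kcal/mol. Zero-point energy gives +2.2, the step to enthalpy 0.0, the step to free energy +0.1 and the last step +0.4 kcal/mol to the first reaction's barrier less the second's: in sum +2.7 kcal/mol, from +1.4 kcal/mol in electronic energy to +4.1 kcal/mol in free energy (low modes after Grimme, 1 M); a plus raises the first reaction's barrier against the second's. No other step moves the gap as far as zero-point energy does; that step leads in 57 of every 100 pairs of this kind (a hydrogen at the changing bonds in one reaction alone; both from two molecules to one) drawn as this one is, computed alike, in which one step leads at all. Adding zero-point energy moves the second reaction's barrier by -1.9 and the first reaction's by +0.3 kcal/mol: the second reaction's step is the lower by 2.2 kcal/mol.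

The bond C5-H5 sits in the ethane of the second reaction, on the carbon that also takes the new bond to C4. The first reaction has ten modes above 2,500 cm-1 in the two separate molecules and ten at the saddle point; the second has sixteen and fifteen; in both the first count equals the number of bonds to hydrogen atoms; the second reaction has one such mode fewer at its saddle point and one bond to hydrogen that breaks, C5-H5; the first reaction has none fewer and none that breaks.

Hydrogen sits on carbon and on nitrogen in the starting molecules of both drawings; split between the stretches of those bonds and everything else, the first reaction's zero-point step has -0.4 from the modes above 2,500 cm-1 and +0.7 kcal/mol from all other modes together, the second's -4.7 and +2.8 kcal/mol: the part of the modes above 2,500 cm-1 is the lower in the second reaction, by 4.3 kcal/mol.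

In the pair of the two drawings, where H5 passes from C5 to N9 in the second reaction, the zero-point step is the lower where a hydrogen is among the atoms whose bonds form or break, as in 67 of 100 pairs of this kind; here every pair of the kind is counted, whichever step leads, and only the two zero-point steps are compared. The modes above 2,500 cm-1 are the stretches of the bonds to hydrogen; in the second reaction the hydrogen whose bond breaks has no such stretch at the saddle point, and that stretch's zero-point energy comes off the barrier; of the 4.3 kcal/mol that the modes above 2,500 cm-1 put between the two zero-point steps, all other modes together take back 2.1 kcal/mol.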